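`[H]/N=[C:8](\[O:5]N)[N:4](C)[CH3:9]`

The central carbon C8 of the reactant `[H]/N=[C:8](\[O:5]N)[N:4](C)[CH3:9]` bears three neighbours: an imine nitrogen with one hydrogen, joined to C8 by a double bond; the oxygen O5, whose other neighbour is an amino nitrogen; and the amine nitrogen N4, which carries two methyl groups. One of these methyl groups has the carbon C9. The molecule is open-chain and neutral, with no formal charge on any atom. The reaction as drawn is `[H]/N=[C:8](\[O:5]N)[N:4](C)[CH3:9]>>C[N:4]=[C:8]=N.N[O:5][CH3:9]`. What is called its class here: steps of two public data sets, computed anew, whose bonds form, break and change in order between the same elements and in the same pattern as this one's.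

One reactant molecule gives two product molecules. In the reactant, N4 and O5 are each bonded to C8, and C9 is bonded to N4 alone, with three hydrogens as its remaining neighbours. The methyl group C9 is handed from nitrogen to oxygen: C9-N4 breaks and C9-O5 forms. C8-O5 breaks in the same step, which parts O5 from the central carbon, and N4-C8 rises to a double bond. Two bonds therefore break and one forms, while a fourth bond changes its order. The other methyl group on N4, the amino group on O5 and the imine nitrogen with its hydrogen are bonded as before. At the saddle point the reacting atoms C9, N4, C8 and O5 form a ring of four atoms. The products are the carbodiimide `C[N:4]=[C:8]=N`, in which C8 now has a double bond to each of its two nitrogens and N4 bears a single methyl group, and methoxyamine, `[CH3:9][O:5]N`, in which O5 now bears C9 beside its amino group.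

Geometries from B3LYP-D3(BJ)/def2-SVP; on them electronic energies in the gas phase, barriers from the minimum at the reactant end of the path. This step's barrier is 93.4 kcal/mol at M06-2X/def2-TZVP and 90.5 kcal/mol at ωB97M-V/def2-TZVP: it moves by -2.9 kcal/mol. For that change the class's median is -3.2 kcal/mol over 143 steps computed alike; eight of ten lie between -3.8 kcal/mol and -2.0 kcal/mol; this step lies inside that span. The barrier at M06-2X/def2-TZVP with the class's median added came within 1.2 kcal/mol of the barrier at ωB97M-V/def2-TZVP in eight of ten or more of these steps: allow for as much on a next step of the class. For this step the sum is 90.2 kcal/mol and the barrier at ωB97M-V/def2-TZVP 90.5 kcal/mol: 0.3 kcal/mol apart, within the allowance; taken as it is, the barrier at M06-2X/def2-TZVP misses that at ωB97M-V/def2-TZVP by 2.9 kcal/mol; this step is itself among the 143 steps counted.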